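Take the step as drawn, `C[N:4]=[C:9]=NC1CCC1.C[C:1](=[O:6])[OH:7]>>C[NH:4]/[C:9](=N/C1CCC1)[O:6][C:1](C)=[O:7]`. Look at what sits on the reacting atoms: a methyl group on N4, a cyclobutyl group on the other nitrogen of C9, and a methyl group on C1. As drawn, from left to right, this step is an addition of a carboxylic acid to a carbodiimide over a ring of six, giving the O-acylisourea.

What are you looking at on the left? One molecule is the carbodiimide, whose central carbon C9 carries a double bond to N4 and a double bond to the nitrogen bearing the cyclobutyl group. The other is acetic acid: in it C1 has a double bond to O6 and a single bond to O7, and H7 sits on O7. And on the right? One molecule, the O-acylisourea, in which O6 bridges C9 and C1. Which bonds are new there? N4-H7 forms, and C9-O6 forms. Which bond is gone? O7-H7 breaks. What happens to the remaining bonds between these atoms? N4-C9 drops to a single bond, O6-C1 drops to a single bond, and C1-O7 rises to a double bond.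

Throughout this class two molecules become one; the two reaction energies told here are taken between the separate, relaxed molecules of the two sides, as the product side's energy less the reactant side's; energies, geometries and harmonic frequencies alike come from B3LYP-D3(BJ)/def2-SVP, gas phase. In electronic energy the reaction energy is -21.1 kcal/mol, with zero-point energy -18.5 kcal/mol: this step's correction comes to +2.6 kcal/mol. Every vibration keeps some energy even at absolute zero, its zero-point energy; one molecule made from two has more vibrations than the two had together. Class aside, over 22,029 computed steps in which two molecules become one, none larger than 28 non-hydrogen atoms, the median correction is +4.5 kcal/mol, four in five from +3.4 kcal/mol to +5.6 kcal/mol; for a similar step of a class not counted here: add 4.5 kcal/mol to its electronic reaction energy; margin 1.1 kcal/mol. That margin comes from the classes counted, most of them cycloadditions, and holds less often outside them. +2.6 kcal/mol is the median correction of 49 counted steps of this one class; four in five of them lie from +2.4 kcal/mol to +2.9 kcal/mol; the step told here stands inside that range. The class's rule gives a further step's reaction energy with zero-point energy as its electronic reaction energy plus 2.6 kcal/mol, give or take 0.3 kcal/mol, as far as that range reaches from the median; the margins told here describe the correction's spread, not the reaction energy's accuracy. On this step, by the count of molecules alone, -21.1 kcal/mol plus 4.5 kcal/mol gives -16.6 kcal/mol, 1.9 kcal/mol from the computed -18.5 kcal/mol: outside the count's margin of 1.1 kcal/mol. The class's rule on this step: -21.1 kcal/mol plus 2.6 kcal/mol gives -18.5 kcal/mol, which is the computed value to the tenth; the nearer estimate is the class's.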